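`C/[CH:6]=[CH:5]/[CH:1]=[CH:2]/Cl.FC(F)[CH:7]=[O:9]`

Both reactions begin from the same diene, `C/[CH:6]=[CH:5]/[CH:1]=[CH:2]/Cl`, which carries a chlorine on C2 and a methyl group on C6. Its partner is an aldehyde whose carbonyl carbon is C7 and whose oxygen is O9. The first case runs as `C/[CH:6]=[CH:5]/[CH:1]=[CH:2]/Cl.FC(F)[CH:7]=[O:9]>>C[C@@H:6]1[CH:5]=[CH:1][C@H:2](Cl)[C@@H:7](C(F)F)[O:9]1`. As drawn, C2-C7 and C6-O9 form and close a ring of six atoms, C1-C5 rises to a double bond and C1-C2, C5-C6 and C7-O9 drop to single bonds.

What differs? Only the group on C7: difluoromethyl in `O=CC(F)F` and 3,5-difluorophenyl in `O=Cc1cc(F)cc(F)c1`. It stands directly on an atom that gains a bond.

What should this change do to the barrier? The forecaster reasoned that the difluoromethyl group would pull density out of the carbonyl directly. It argued that this group would offer no conjugation to lose on the way to the transition state. The 3,5-difluorophenyl group was thought to withdraw from a distance through its ring. The forecaster expected that ring to give up part of its conjugation with the carbonyl as C7 pyramidalized. The forecaster concluded that the difluoromethyl member would have the lower barrier and guessed the size of the gap as well.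

The setting, unless another is named: electronic energy, ωB97M-V/def2-TZVP//B3LYP-D3(BJ)/def2-SVP, the gas phase, with a barrier measured from the separated molecules. Each member's transition state is the exo one; the endo paths are not compared here. On the direction, the blind forecast that the difluoromethyl member would have the lower barrier holds: the barrier in electronic energy above the separated molecules at ωB97M-V/def2-TZVP//B3LYP-D3(BJ)/def2-SVP in the gas phase for the difluoromethyl member, 19.4 kcal/mol, is lower than that for the 3,5-difluorophenyl member, 22.9 kcal/mol. The blind forecast of 3.0 kcal/mol for the gap by which the difluoromethyl member would lie below the other, both barriers taken in electronic energy above the separated molecules at ωB97M-V/def2-TZVP//B3LYP-D3(BJ)/def2-SVP in the gas phase, came out 0.5 kcal/mol too small, which counts as a hit. In the calculation, the barrier in electronic energy above the separated molecules at ωB97M-V/def2-TZVP//B3LYP-D3(BJ)/def2-SVP in the gas phase of the 3,5-difluorophenyl member lies 3.5 kcal/mol above that of the difluoromethyl member.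

How far have the two forming bonds come at each transition state? Bond orders are Wiberg bond orders in the IAO basis and charges are IAO charges, at B3LYP-D3(BJ)/def2-SVP. The varied group stands on C7. The bonds to ask about are C2-C7 and its partner C6-O9. On average the two forming bonds stand at 39% of their change in bond order at the transition state of the difluoromethyl member, while on average the two forming bonds stand at 44% of their change in bond order at the transition state of the 3,5-difluorophenyl member. Placed along the path, the transition state of the difluoromethyl member is early, and the transition state of the 3,5-difluorophenyl member is central.

How evenly do the two bonds share the change? The synchronicity at the transition state of the difluoromethyl member, 0.87, is smaller than that at the transition state of the 3,5-difluorophenyl member, 0.99. Taken bond by bond, at the transition state of the 3,5-difluorophenyl member, C6-O9 and C2-C7 are about equally far along.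

What charge sits on the carbon that carries the varied group? The charge on C7 at the transition state of the 3,5-difluorophenyl member, 0.14 e, is more positive than that at the transition state of the difluoromethyl member, 0.11 e. At the other reacting atoms, the two members are about the same in the charge on C2, the charge on C6 and the charge on O9, all at the transition state.

Where does the step end, with the ring closed? The reaction energy in electronic energy between the separate, relaxed molecules of the two sides at ωB97M-V/def2-TZVP//B3LYP-D3(BJ)/def2-SVP in the gas phase for the difluoromethyl member, -32.3 kcal/mol, is lower than that for the 3,5-difluorophenyl member, -25.8 kcal/mol.

One more question: how do the barriers stand at the level used for the geometries? The barrier in electronic energy above the separated molecules at B3LYP-D3(BJ)/def2-SVP in the gas phase for the difluoromethyl member, 12.2 kcal/mol, is lower than that for the 3,5-difluorophenyl member, 17.3 kcal/mol.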